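At the reactant end of the path, before any bond has started to change, the structure is `CC(C)(C)C[CH:9]=[O+:7][BH3-:6]`; at the product end it is `CC(C)(C)C[CH2:9][O:7][BH2:6]`. The step drawn here, read from left to right, is a hydride shift from boron to carbon in the Lewis adduct of a borane and a carbonyl compound.

In the reactant, the oxygen O7 has two partners. It is doubly bonded to the carbon C9 and singly bonded to the boron B6. O7 is drawn with a formal positive charge and B6 with a formal negative charge, and the molecule as a whole is neutral. B6 bears three hydrogens. One of them, H6, is the atom that moves; the other two stay on boron through the step. C9 is the carbonyl carbon of the aldehyde part. Besides O7, it bears one hydrogen and a methylene carbon, and that methylene carbon bears a tert-butyl group. The group on C9 is therefore a neopentyl group, with a methylene directly at the reacting carbon and the quaternary carbon bonded to that methylene. Apart from O7 and B6, the molecule holds only carbon and hydrogen.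

One molecule goes in and one comes out: reactant and product are isomers. B6 and C9, the two atoms between which H6 moves, are both bonded to O7 in the reactant and in the product. Between the two drawn ends, the new bond H6-C9 forms and B6-H6 breaks. C9-O7 drops to a single bond. B6-O7 is drawn as a single bond on both sides.

The product carries no formal charges. In it, C9 is a saturated carbon with four partners: the former H6, the hydrogen it already bore, the methylene carbon and O7. O7 links C9 and B6 through two single bonds. B6 now has three partners, its two remaining hydrogens and O7, in place of the four it had in the reactant. The neopentyl group appears on C9 unchanged at both ends, and none of its bonds stands among those that change.

At B3LYP-D3(BJ)/def2-SVP in the gas phase: electronic energies, counted from the minimum at the reactant end of the path; a bond's progress is the share made of its change in Wiberg bond order between the path's two ends. The barrier comes to 16.3 kcal/mol, the reaction energy to -36.0 kcal/mol. At the saddle point H6-C9 measures 2.07 Å (bond order 0.07) and B6-H6 measures 1.25 Å (bond order 0.86). At the saddle point the two forming and breaking bonds have come 7% of their way on the mean; its class, 85 steps computed alike, has a median of 10%, with eight of ten from 4% to 14%: this step lies inside that span. Cut in two at their median reaction energy, -37.5 kcal/mol, these steps part so: the more downhill half has its saddle points at a median of 12%, the other half at 10%: 2 points apart, the more downhill half the further along, but step by step the tie is weak (a correlation of -0.16 between reaction energy and progress; short of -0.50): in this class the two halves do not part clearly; this step is of the less downhill half. Three classes computed alike, in the order of their median reaction energies, each with that median and with the median of how far the bonds have come at its saddle points: this step's own class, 85 steps: -37.5 kcal/mol, 10%; 69 steps of the kind a ring closure of an alpha-diazoimine to a 1,2,3-triazole: -21.5 kcal/mol, 20%; 181 steps of the kind a retro-Diels-Alder loss of an alkyne from a 7-oxanorbornadiene to a furan: +11.1 kcal/mol, 60%. Within 6 points of the median of this step's class: there lie eight of ten or more of its steps, and so much a next step of the class has to allow for.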